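I start from what is drawn: `CN(C)[c:3]1nc[cH:2][n:9][n:5]1.COC(=O)C[C:6]#[CH:8]>>COC(=O)C[c:6]1[c:3](N(C)C)nc[cH:2][cH:8]1.[N:9]#[N:5]`.

Two bonds have to form, C3-C6 and C2-C8. Two have to break, C3-N5 and N9-C2. I read the ring of `CN(C)[c:3]1nc[cH:2][n:9][n:5]1` now: six atoms, three of them nitrogen. C3 carries the dimethylamino group and stands between N5 and the third ring nitrogen. C2 is a ring carbon bonded to N9. N5 and N9 are bonded to each other. With C3-N5 and N9-C2 broken, that pair leaves as `N#N`. The alkyne `[CH:8]#[C:6]CC(=O)OC` brings C6 and C8. C6 carries the methylene with the ester group, and C8 carries a hydrogen. So C6 ends up bonded to C3, and C8 to C2. The new ring in `COC(=O)C[c:6]1[cH:8][cH:2]cn[c:3]1N(C)C` has six atoms, one of them nitrogen, and the dimethylamino group on C3 stands next to the methylene on C6.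

The step drawn here, read from left to right, is a Diels-Alder reaction of a triazine or pyridazine with an alkyne in which dinitrogen leaves in the same kinetic step. From the saddle point the path followed at this level leads down to the aromatic ring and dinitrogen and passes the bicyclic adduct's geometry without stopping at a minimum.

The saddle point and the minima on both sides were optimised at B3LYP-D3(BJ)/def2-SVP. Every other level I use is a single point on those structures. I put three questions to myself. How high is the barrier at each level? What reaction energy comes with each level? How far does each barrier stand from the number at the geometry's own level?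

The setting, unless another is named: electronic energy, B3LYP-D3(BJ)/def2-SVP, the gas phase, with a barrier measured from the separated molecules.

I begin with the geometry's own level, and the calculation gives a 19.5 kcal/mol barrier at B3LYP-D3(BJ)/def2-SVP in the gas phase, in electronic energy, above the separated molecules. I stay with the same functional name and take the next single point, which yields an 18.4 kcal/mol barrier at B3LYP-D3(BJ)/6-31G(d)//B3LYP-D3(BJ)/def2-SVP in the gas phase, in electronic energy, above the separated molecules. I note down the next one: a 20.4 kcal/mol barrier at M06-2X/6-31G(d)//B3LYP-D3(BJ)/def2-SVP in the gas phase, in electronic energy, above the separated molecules. The last single point brings a 20.4 kcal/mol barrier at PBE0-D3(BJ)/def2-TZVP//B3LYP-D3(BJ)/def2-SVP in the gas phase, in electronic energy, above the separated molecules.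

Now the two ends of the path. I write down a reaction energy of -91.3 kcal/mol at B3LYP-D3(BJ)/def2-SVP in the gas phase, in electronic energy, between the separate, relaxed molecules of the two sides. Next comes a reaction energy of -92.3 kcal/mol at B3LYP-D3(BJ)/6-31G(d)//B3LYP-D3(BJ)/def2-SVP in the gas phase, in electronic energy, between the separate, relaxed molecules of the two sides. I add a reaction energy of -94.8 kcal/mol at M06-2X/6-31G(d)//B3LYP-D3(BJ)/def2-SVP in the gas phase, in electronic energy, between the separate, relaxed molecules of the two sides. My last entry here is a reaction energy of -91.1 kcal/mol at PBE0-D3(BJ)/def2-TZVP//B3LYP-D3(BJ)/def2-SVP in the gas phase, in electronic energy, between the separate, relaxed molecules of the two sides.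

That leaves the third question, and I keep the same order of levels.

With B3LYP-D3(BJ)/def2-SVP as the reference, B3LYP-D3(BJ)/6-31G(d)//B3LYP-D3(BJ)/def2-SVP gives a barrier, counted from the separated molecules, that is 1.1 kcal/mol lower, in electronic energy in the gas phase. I go on to the next level. With B3LYP-D3(BJ)/def2-SVP as the reference, M06-2X/6-31G(d)//B3LYP-D3(BJ)/def2-SVP moves the barrier, counted from the separated molecules, by no more than 0.9 kcal/mol, in electronic energy in the gas phase: the two values count as about the same. One level remains. With B3LYP-D3(BJ)/def2-SVP as the reference, PBE0-D3(BJ)/def2-TZVP//B3LYP-D3(BJ)/def2-SVP moves the barrier, counted from the separated molecules, by no more than 0.9 kcal/mol, in electronic energy in the gas phase: the two values count as about the same.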